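The bonds that have to be made and broken are named by the labels of the reaction as drawn: `C/[N:2]=[C:1](\C)[CH-:8][N+:7]#[C:4]c1ccccc1>>C[n:2]1[c:1](C)[cH:8][n:7][c:4]1-c1ccccc1`. The step drawn here, read from left to right, is a ring closure of a C-imidoyl nitrile ylide to an imidazole. One bond is made, C4-N2, and no bond breaks outright: the reactant and the product are isomers, and every atom of the one is found in the other. The reactant is an open chain of five heavy atoms, running N2, C1, C8, N7, C4. N2 carries a methyl group and is joined to C1 by a double bond. C1 carries a second methyl group and is joined to C8 by a single bond. C8 carries one hydrogen and the formal negative charge. N7 is joined to C8 by a single bond, carries the formal positive charge and is joined to C4 by a triple bond. C4 stands at the end of the chain and carries a phenyl group. The C1-N2 double bond is drawn with its two methyl groups on one side and C8 on the other. N2 and C4, the two ends of the chain, share no bond in the reactant. C4-N2 forms and joins these two ends. With the product written in localised bonds, C1-N2 drops to a single bond, C8-C1 rises to a double bond, and C4-N7, the triple bond of the reactant, drops to a double bond. What is new in the product is the five-membered imidazole ring, which holds neither formal charge, and in which the phenyl group on C4 and the methyl group on N2 stand on neighbouring ring atoms. B3LYP-D3(BJ)/def2-SVP for energies, geometries and harmonic frequencies alike, an ideal gas at 298.15 K and 1 atm; in this class one molecule passes through the saddle point, and barriers count from the reactant at its lowest located minimum. The Gibbs free energy of activation is the electronic barrier plus the changes in zero-point energy and thermal enthalpy, plus the entropy term, which is minus the temperature times the change in entropy. In electronic energy 1.2 kcal/mol, in free energy 1.9 kcal/mol: this reaction's correction comes to +0.7 kcal/mol. One molecule keeps its translation and nearly all its rotation: the entropy term alone comes to +1.5 kcal/mol. 43 reactions counted for the class: a median correction of +0.7 kcal/mol, four in five between +0.2 kcal/mol and +1.1 kcal/mol; here it lies inside that range. For a further reaction of the class: its electronic barrier plus 0.7 kcal/mol, margin 0.5 kcal/mol: enough in at least four of five counted reactions. Here: 1.2 kcal/mol plus 0.7 kcal/mol makes 1.9 kcal/mol, against 1.9 kcal/mol computed: 0.0 kcal/mol apart, inside the margin.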